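Note to self on `C=[C:8]1O[C:4](C)=[C:6](C)[C:3]1=[O:9]>>C=[C:8]1O[C@@:4]1(C)[C:6](C)=[C:3]=[O:9]`, forecast against calculation. On seeing the structures, the forecaster thought of a shift of C8 inside the ring. As drawn, the reactant `C=[C:8]1O[C:4](C)=[C:6](C)[C:3]1=[O:9]` is a five-membered ring that holds one oxygen, with an exocyclic methylene group on C8, a carbonyl group at C3 and methyl groups on C4 and C6. The product `C=[C:8]1O[C@@:4]1(C)[C:6](C)=[C:3]=[O:9]` has a three-membered ring made of C8, the ring oxygen and C4, and the chain from C6 through C3 to O9 hangs off C4 as a ketene. So C3-C8 breaks and C8-C4 forms. In the drawing C3-C6 rises to a double bond and C4-C6 drops to a single bond.

Now the forecaster's chain of thought, kept short. The forecaster reasoned that the reactant is a stabilised conjugated system, while the product was thought to combine two costly motifs, the small ring ether and the ketene. From that it expected a strongly endothermic step, and it reasoned that the transition state should therefore look like the product, that is, late. For the barrier, the forecaster argued that the main cost would be the breaking of a carbon-carbon single bond in a conjugated ring, and it thought that the new small-ring bond would pay back only part of it. The forecaster assumed that the methyl groups would help a bit at C4 and at the ketene end, and it expected them to leave the basic picture alone. For the geometry, the forecaster reasoned that the ring oxygen keeps C8 tied to C4, so the new bond should have only a short way to close. It expected the breaking bond to be well stretched, and it expected the forming bond to be near its final value in the product.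

On to the calculation, geometry before energy. The reacting atoms C8, C4, C6 and C3 make a four-membered ring at the saddle point, with O9 outside that ring. The optimised saddle point carries a single imaginary frequency of 747i cm-1, and the path runs in one stage. For the forming bond, the endpoint to keep in mind is C8-C4 at 1.44 Å at the product end of the path. At the top of the path the structure has C8-C4 at 1.68 Å at the transition state. The forecast of 1.85 Å for C8-C4 is 0.17 Å longer than the calculated value. The breaking bond starts from C3-C8 at 1.51 Å at the reactant end of the path. At the saddle point I find C3-C8 at 1.94 Å at the transition state. On that distance, the forecast of 2.25 Å for C3-C8 is 0.31 Å longer than the calculated value.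

Next question: how high is the climb? Convention for my energies: the level is ωB97M-V/def2-TZVP//B3LYP-D3(BJ)/def2-SVP in the gas phase and the energies are given in electronic energy, unless something else is named; a barrier is counted from the minimum at the reactant end of the path. Between the two ends the calculation gives a reaction energy of 44.8 kcal/mol in electronic energy between the minima at the two ends of the path at ωB97M-V/def2-TZVP//B3LYP-D3(BJ)/def2-SVP in the gas phase. The step itself comes with a barrier of 86.4 kcal/mol in electronic energy above the minimum at the reactant end of the path at ωB97M-V/def2-TZVP//B3LYP-D3(BJ)/def2-SVP in the gas phase. As for that number, the blind forecast of 48.0 kcal/mol for the barrier in electronic energy above the minimum at the reactant end of the path at ωB97M-V/def2-TZVP//B3LYP-D3(BJ)/def2-SVP in the gas phase lies 38.4 kcal/mol under the calculated value.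

What remains is how far along the path the saddle point sits, which needs bond orders. A word on definitions: by bond order is meant the Wiberg bond order in the IAO basis, by charge the IAO charge, at B3LYP-D3(BJ)/def2-SVP. The two main bonds show a bond order of 0.57 for C8-C4 at the transition state and a bond order of 0.42 for C3-C8. In terms of progress, C8-C4 stands at 58% of its change in bond order, and C3-C8 stands at 58% of its change in bond order. Along the path C3-C8 and C8-C4 change together, and the computed measure for this is a synchronicity of 1.00 at the transition state. The bonds that only shift in order stand at a bond order of 1.40 for C3-C6 at the transition state, a bond order of 1.86 for C3-O9 and a bond order of 1.18 for C4-C6. Position of the saddle point: the blind forecast that the transition state would be late does not hold: the transition state is central.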